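Notes to self on one methyl shift, `C[C:9](C)=[NH+:8]/[C-:1]=[CH:5]\[CH3:7]>>C[C:9](C)([NH:8][C:1]#[CH:5])[CH3:7]`. What the drawing shows: the reactant `[CH3:7]/[CH:5]=[C-:1]\[NH+:8]=[C:9](C)C` is an open chain. C9 carries two methyl groups and a double bond to N8, which bears a hydrogen and the formal positive charge. N8 is bonded to C1, the carbon with the formal negative charge, and C1 is double-bonded to C5. C5 carries one hydrogen and the methyl carbon C7. In the product `[CH:5]#[C:1][NH:8][C:9](C)(C)[CH3:7]` there are no formal charges, and C7 sits on C9 as a third methyl group.

Bookkeeping of the bonds. C9-C7 forms. C7-C5 breaks. The double bond C9-N8 drops to a single bond. As drawn, C1-C5 is double in the reactant and triple in the product. The reacting atoms C7, C5, C1, N8 and C9 make up a ring of five atoms at the transition state, with C7 between the two carbons that exchange it.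

What would one expect from the structures alone? The forecaster pictured the methyl carbon partly bonded to both C5 and C9 at once. The forecaster reasoned that the lone pair on C1 would push toward C5 as the methyl group leaves, and that C9 would accept it while the charges cancel. It thought the uncharged product should lie well below the charge-separated reactant. The forecaster judged that methyl is a poor migrating group, so it expected a real but manageable cost for the shift. For the geometry, it reasoned that the push from C1 would loosen the breaking bond first, so the breaking bond should be the one further along. The forecaster expected the forming bond to be the longer of the two at the saddle point.

Now the geometry of the saddle point. The calculation gives this comparison of the two contacts of C7: C7-C5 at the transition state, 2.15 Å, is shorter than C9-C7, 2.29 Å. On the forming bond: the blind forecast of 2.30 Å for C9-C7 at the transition state is 0.01 Å longer than the calculated value and counts as a hit. On the breaking bond: the forecast of 2.10 Å for C7-C5 is 0.05 Å shorter than the calculated value and counts as a hit.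

How far has each bond come? One convention is needed here: by bond order is meant the Wiberg bond order in the IAO basis, by charge the IAO charge, at B3LYP-D3(BJ)/def2-SVP on the data set's geometries. The calculation gives a C9-C7 bond order of 0.42 at the transition state and a C7-C5 bond order of 0.46. As shares of the change: C9-C7 has made 42% of its change in bond order, and C7-C5 has made 55% of its change in bond order. On the two changing bonds: the blind forecast that C7-C5 would be further along than C9-C7 at the transition state has the numbers leaning in its favour: they put C7-C5 ahead, though not by enough on every measure for a firm call. The chain itself shows a C1-C5 bond order of 2.34 at the transition state and a C9-N8 bond order of 1.26. What does the bridging methyl carbon look like in charge? The calculation puts a charge of -0.51 e on C7, next to a charge of -0.18 e on C5 and a charge of 0.16 e on C9. For the average, on average the two forming and breaking bonds stand at 48% of their change in bond order. On where the saddle point stands between the two sides: this is a central transition state.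

Only now the energies, and the convention for them: what follows is electronic energy at B3LYP-D3/TZVP in the gas phase wherever nothing else is named, with each barrier counted from the reactant as the data set optimised it on its own. The energies are the RGD1 data set's own, at B3LYP-D3/TZVP; the set assigned the saddle point to this reaction with a trained classifier and reports no path followed from it at a DFT level; bond orders and charges are ours, at B3LYP-D3(BJ)/def2-SVP on the data set's geometries. For the methyl shift the calculation gives a barrier in electronic energy at B3LYP-D3/TZVP in the gas phase (above the reactant as the data set optimised it on its own) that comes to 62.5 kcal/mol. On the height of the barrier: the blind forecast of 32.0 kcal/mol for the barrier in electronic energy at B3LYP-D3/TZVP in the gas phase (above the reactant as the data set optimised it on its own) lies 30.5 kcal/mol under the calculated value. For the two sides the calculation gives a reaction energy in electronic energy at B3LYP-D3/TZVP in the gas phase (between the molecules of the two sides, each as the data set optimised it on its own) that comes to -22.5 kcal/mol. For the way back the calculation gives an 85.0 kcal/mol reverse barrier in electronic energy at B3LYP-D3/TZVP in the gas phase (above the product as the data set optimised it on its own).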